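A methyl group sits on the ring nitrogen and a carbonyl oxygen on the neighbouring ring carbon in the lactam of this step: `C1C[N:6]([CH3:9])[C:1]1=[O:3]>>C1C[N:6]=[C:1]1[O:3][CH3:9]`.

A class here gathers steps in which the same bonds change; in this step a carbon-oxygen bond forms, a carbon-nitrogen bond breaks, a carbon-nitrogen single bond becomes a double bond and a carbon-oxygen double bond becomes a single bond; its fellow members are steps that start from one molecule, from two public data sets, recomputed here. The class takes in which changing bonds share an atom and leaves out all else in a structure; in size the members go up to 10 non-hydrogen atoms.

The reactant `[CH3:9][N:6]1CC[C:1]1=[O:3]` is a beta-lactam, a four-membered ring of N6, C1 and two methylene carbons. C1 is the carbonyl carbon: it carries O3 through a double bond, and its other two bonds go to N6 and to a ring methylene. N6 is an amide nitrogen, bonded to C1, to the second ring methylene and to the methyl carbon C9. O3 has no partner beyond C1, and C9 bears three hydrogens besides its bond to N6. The step carries the methyl group from nitrogen to oxygen: C9-N6 breaks, C9-O3 forms, N6-C1 rises to a double bond and C1-O3 drops to a single bond. At the saddle point C9, O3, C1 and N6 form a ring of four atoms. The product `[CH3:9][O:3][C:1]1=[N:6]CC1` is a cyclic imidate: C1 now bears a methoxy group, and N6 carries no substituent outside the ring, its new double bond to C1 lying within the ring.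

Both barriers are electronic energies in the gas phase, counted from the minimum at the reactant end of the path, on geometries from B3LYP-D3(BJ)/def2-SVP. 89.0 kcal/mol at M06-2X/def2-TZVP, 85.8 kcal/mol at ωB97M-V/def2-TZVP: this step's barrier moves by -3.2 kcal/mol between the two. Eight of ten of the 122 steps of its class computed alike show a move between -3.6 kcal/mol and -1.6 kcal/mol, with a median of -2.3 kcal/mol: this step lies inside that span. For a next step computed alike expect the barrier at ωB97M-V/def2-TZVP within 1.3 kcal/mol of its barrier at M06-2X/def2-TZVP plus the class's median: in the class itself that held for eight of ten or more of the steps. This step's own two misses: 3.2 kcal/mol with nothing added, 0.9 kcal/mol with the median added (86.7 kcal/mol against 85.8 kcal/mol); the second is within the allowance. This step belongs to the 122 steps counted.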